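In `CC[C:5]#[N+:3][O-:9]` an ethyl group sits on C5, the carbon triply bonded to N3, and O9 stands on N3 with the formal negative charge, while N3 carries the positive one. In `C1CC1[C:1]#[CH:6]` a cyclopropyl ring sits on C1, and C6, the other end of the triple bond, bears a hydrogen. The step as drawn is `CC[C:5]#[N+:3][O-:9].C1CC1[C:1]#[CH:6]>>CC[c:5]1[n:3][o:9][c:1](C2CC2)[cH:6]1`. As drawn, from left to right, this step is a 1,3-dipolar cycloaddition of a nitrile oxide to an alkyne. Two bonds form, C5-C6 and O9-C1, and the product `CC[c:5]1[cH:6][c:1](C2CC2)[o:9][n:3]1` carries a ring of five atoms, with the ethyl group on C5 and the cyclopropyl ring on C1.

From these structures one would expect the ethyl and cyclopropyl groups to be weak donors that bring little activation, so the barrier should lie close to that of an unactivated alkyne and an alkyl nitrile oxide. The forecaster reasoned that the linear alkyne must bend and the dipole must distort, at a cost in energy. It reasoned that the cyclopropyl group should ease developing charge at C1 and trim the barrier slightly. For the reaction energy, the forecaster reasoned that two pi bonds would be traded for two sigma bonds. It expected a strongly exothermic step because the pi bond lost from the triple bond should be weak relative to the two new single bonds and the new ring should add stabilization.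

These expectations can now be set against the calculation. The level is ωB97M-V/def2-TZVP//B3LYP-D3(BJ)/def2-SVP in the gas phase, the energies are given in electronic energy and a barrier is counted from the separated molecules, unless something else is named. The calculation gives a barrier of 14.9 kcal/mol at ωB97M-V/def2-TZVP//B3LYP-D3(BJ)/def2-SVP in the gas phase, in electronic energy, above the separated molecules. The blind forecast of 12.0 kcal/mol for the barrier in electronic energy above the separated molecules at ωB97M-V/def2-TZVP//B3LYP-D3(BJ)/def2-SVP in the gas phase came out 2.9 kcal/mol too low.

That one saddle point can be quoted in several ways. Level after level on the same structures (the saddle point and the minima on both sides, from B3LYP-D3(BJ)/def2-SVP), the barrier in electronic energy above the separated molecules in the gas phase reads 10.6 kcal/mol at B3LYP-D3(BJ)/def2-SVP, 12.9 kcal/mol at B3LYP-D3(BJ)/def2-TZVP, 17.7 kcal/mol at M06-2X/def2-TZVP, 14.4 kcal/mol at ωB97X-D/def2-SVP and 14.9 kcal/mol at ωB97M-V/def2-TZVP. The offsets from the geometry's own level come next. Set against B3LYP-D3(BJ)/def2-SVP, B3LYP-D3(BJ)/def2-TZVP//B3LYP-D3(BJ)/def2-SVP raises the barrier, counted from the separated molecules, by 2.3 kcal/mol; both barriers are in electronic energy in the gas phase. Set against B3LYP-D3(BJ)/def2-SVP, ωB97X-D/def2-SVP//B3LYP-D3(BJ)/def2-SVP raises the barrier, counted from the separated molecules, by 3.8 kcal/mol; both barriers are in electronic energy in the gas phase. Set against B3LYP-D3(BJ)/def2-SVP, M06-2X/def2-TZVP//B3LYP-D3(BJ)/def2-SVP raises the barrier, counted from the separated molecules, by 7.1 kcal/mol; both barriers are in electronic energy in the gas phase.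

The continuum media come last. Acetonitrile stands at the head of them: the barrier, counted from the separated molecules, rises by 1.7 kcal/mol on the way from the gas phase into a conductor-like polarizable continuum model of acetonitrile, at B3LYP-D3(BJ)/def2-SVP, in electronic energy. Alongside it, the barrier, counted from the separated molecules, rises by 1.7 kcal/mol on the way from the gas phase into the SMD (solvation model based on density) continuum model of acetonitrile, at B3LYP-D3(BJ)/def2-SVP, in electronic energy. Toluene is the other solvent: the barrier, counted from the separated molecules, moves by 1.0 kcal/mol on the way from the gas phase into a conductor-like polarizable continuum model of toluene, at B3LYP-D3(BJ)/def2-SVP, in electronic energy: the two values count as about the same. With its second model, the barrier, counted from the separated molecules, rises by 1.6 kcal/mol on the way from the gas phase into the SMD (solvation model based on density) continuum model of toluene, at B3LYP-D3(BJ)/def2-SVP, in electronic energy.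

The step leads on to the product. The path closes with a -78.9 kcal/mol reaction energy at ωB97M-V/def2-TZVP//B3LYP-D3(BJ)/def2-SVP in the gas phase, in electronic energy, between the minima at the two ends of the path. It also shows a -74.4 kcal/mol reaction energy at B3LYP-D3(BJ)/def2-SVP in the gas phase, in electronic energy, between the minima at the two ends of the path. The calculation adds a -85.8 kcal/mol reaction energy at ωB97M-V/def2-TZVP//B3LYP-D3(BJ)/def2-SVP in the gas phase, in electronic energy, between the separate, relaxed molecules of the two sides. The blind forecast of -70.0 kcal/mol for the reaction energy in electronic energy between the separate, relaxed molecules of the two sides at ωB97M-V/def2-TZVP//B3LYP-D3(BJ)/def2-SVP in the gas phase came out 15.8 kcal/mol too high.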